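`C/[C:3]([C:7](N)=[O:4])=[CH:9]\N`

The ring of atoms in which the bonds change has four members at the saddle point, C3, C7, O4 and C9, in the reaction `C/[C:3]([C:7](N)=[O:4])=[CH:9]\N>>C[C:3]1=[C:7](N)[O:4][C@@H:9]1N`. The steps of one class all share one pattern of changing bonds between the same elements; in this step a carbon-oxygen bond forms, a carbon-carbon single bond becomes a double bond, a carbon-carbon double bond becomes a single bond and a carbon-oxygen double bond becomes a single bond; the members are steps that start from one molecule, taken from a public data set and computed anew. Membership goes by the changing bonds and by which of them share an atom, not by what else the molecule bears; the largest member has 8 non-hydrogen atoms.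

Getting the drawing straight for later: the reactant is an open-chain primary amide, and both structures are drawn neutral. Its carbonyl carbon C7 bears an amino group, is double-bonded to the oxygen O4 and is single-bonded to C3. C3 carries a methyl group and is double-bonded to C9. C9 carries one hydrogen and a second amino group. Read along the chain, the reacting atoms run O4, C7, C3, C9, with O4 and C9 at the two ends. The one new sigma bond joins those ends: C9-O4 forms. Then the rest of the chain reorganises: C3-C9 drops to a single bond, C7-C3 rises to a double bond, and C7-O4 drops to a single bond. The product is a four-membered ring of one oxygen and three carbons, with the methyl group on C3 and an amino group on C7. C9 is now a drawn stereocentre bearing its hydrogen and an amino group.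

One level throughout, B3LYP-D3(BJ)/def2-SVP, gas phase, geometries and harmonic frequencies included; in this class one molecule passes through the saddle point; each barrier is taken from the minimum at the reactant end of the path. A barrier with zero-point energy is the electronic barrier plus the change in the energy that vibrations retain at absolute zero. In electronic energy the barrier is 44.1 kcal/mol, with zero-point energy 43.5 kcal/mol: this step's correction comes to -0.6 kcal/mol. 108 steps of the class are counted: their median correction is -0.9 kcal/mol, and four of five run from -1.6 kcal/mol to -0.3 kcal/mol; this step's correction lies inside that range. A margin of 0.7 kcal/mol around the electronic barrier less 0.9 kcal/mol took in at least four in five of these steps: keep it for a further step. 44.1 kcal/mol less 0.9 kcal/mol leaves 43.2 kcal/mol; computed: 43.5 kcal/mol; the gap, 0.3 kcal/mol, lies inside the margin.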